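I start with what is drawn: `O=[S:3]1(=O)[CH2:4][C:8](c2cccnc2)=[C:5](C(F)(F)F)[CH2:1]1>>O=[S:3]=O.FC(F)(F)[C:5]([C:8](c1cccnc1)=[CH2:4])=[CH2:1]`. The reactant has a five-membered ring. S3 sits in that ring and carries two oxygens. Its two ring neighbours are C4 and C1, both methylene carbons. C4 is joined to C8, and C8 bears the pyridyl ring. C1 is joined to C5, and C5 bears the trifluoromethyl group. C8 and C5 share the ring's double bond. I fix that picture before going on.

As drawn, from left to right, this step is a cheletropic loss of sulfur dioxide from a 3-sulfolene to a diene.

So C4-S3 and C1-S3 must break. C4-C8 rises to a double bond, C5-C1 rises to a double bond, and C8-C5 drops to a single bond.

The forecaster reasoned that both carbon-sulfur bonds would break in one stage with a single transition state. It argued, mistakenly, that the pyridyl ring would delocalize the partial radical or cationic character building at C4; the pyridyl sits on C8, the middle carbon of the allyl unit, and such character would spread to C5 instead. It thought the trifluoromethyl group would destabilize electron-deficient character at C1. The forecaster concluded that C4-S3 would lengthen first, with C1-S3 lagging in that same stage. It reasoned that the ring would have to lose two bonds before any payoff came. It expected the pyridyl ring to lower the barrier and the trifluoromethyl group to raise it. The forecaster inferred its figure for the barrier from these effects. It pictured a transition state midway between reactant and product.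

Now I leave the drawing and take up the calculation. The level is B3LYP-D3(BJ)/def2-SVP in the gas phase and the energies are given in electronic energy, unless something else is named; a barrier is counted from the minimum at the reactant end of the path. The bond orders are of Wiberg's kind, in the IAO basis.

At the top of the path I look at S3 and its bonds to C4 and C1. At 50% of the stretch of the path in which the bonds change the electronic energy at B3LYP-D3(BJ)/def2-SVP in the gas phase is 19.9 kcal/mol above the minimum at the reactant end of the path, with C4-S3 at 2.19 Å (bond order 0.41), C1-S3 at 2.43 Å (0.29).

Where does the transition state lie? The transition state lies at 50% of the stretch of the path in which the bonds change. The blind forecast that the transition state would be central holds: judged by how far the bond changes have come, the transition state is central.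

The climb to this saddle point comes out as a barrier of 19.9 kcal/mol in electronic energy above the minimum at the reactant end of the path at B3LYP-D3(BJ)/def2-SVP in the gas phase. Beside it stands a barrier of 34.1 kcal/mol in electronic energy above the minimum at the reactant end of the path at ωB97M-V/def2-TZVP//B3LYP-D3(BJ)/def2-SVP in the gas phase. On the height, the blind forecast of 33.0 kcal/mol for the barrier in electronic energy above the minimum at the reactant end of the path at B3LYP-D3(BJ)/def2-SVP in the gas phase lies 13.1 kcal/mol over the calculated value.

Do C4-S3 and C1-S3 change one after the other? C4-S3 is half changed at 52% of the stretch of the path in which the bonds change, and C1-S3 is half changed at 43% of that stretch. The blind forecast that C4-S3 would change before C1-S3 along the path has the numbers leaning against it: they put C1-S3 ahead, though not by enough on every measure for a firm call. The forecast that the path would run in one stage holds: along the path the bonds change in one stage.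

Now I go on along the path and check S3 against C4 and C1 again. At 99% of the stretch of the path in which the bonds change the electronic energy at B3LYP-D3(BJ)/def2-SVP in the gas phase is 8.7 kcal/mol above the minimum at the reactant end of the path, with C4-S3 at 2.77 Å (bond order 0.07), C1-S3 at 2.93 Å (0.04). At 99% of that stretch the path is not yet at its end: the energy there lies 8.5 kcal/mol above the minimum at the product end of the path. The step has a reaction energy in electronic energy between the minima at the two ends of the path at B3LYP-D3(BJ)/def2-SVP in the gas phase that comes to 0.2 kcal/mol. Oxidised sulfur needs a larger basis than def2-SVP. With the geometries unchanged, a better level, ωB97M-V/def2-TZVP, gives this step a reaction energy of +12.0 kcal/mol.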